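`[CH2:5]1[C@@H](O)C[C@H:4]([c:2]2c(cc(-c3cccc(c3)Cl)nc2)C)[N:3]1[C:6]([c:7]1[n:8]ccs1)=[O:1]`

The bond that turns is C6-N3, which joins the carbonyl carbon C6, carrying the thiazole ring through C7, to the pyrrolidine nitrogen N3. We put the whole molecule on the board: `[CH2:5]1[C@@H](O)C[C@H:4]([c:2]2c(cc(-c3cccc(c3)Cl)nc2)C)[N:3]1[C:6]([c:7]1[n:8]ccs1)=[O:1]`. The nitrogen has two ring neighbours: C4, which carries the methyl-bearing pyridine ring through C2, and C5, which stands next to the ring carbon with the hydroxyl group. No bond forms or breaks: this is a turn around the carbon-nitrogen bond of a tertiary amide. Before the forecast, we name where the answers come from. The source of both geometries and energies is the neural network potential OrbMol v2.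

The forecaster, who saw the drawing, the type of step and a note on the start and no number, reasoned that the barrier came mainly from losing the donation of the nitrogen lone pair into the carbonyl, and took a simple pyrrolidine amide in the gas phase as the yardstick. The forecaster judged that the thiazole pulled two ways: its electron-poor carbon beside N8 made the carbonyl more demanding, while its conjugation with the carbonyl competed with the nitrogen donation and survived at the saddle, and these effects mostly cancelled to leave a value a little below the yardstick. The forecaster then weighed C4, which lay beside O1 and crowded the acyl group, and reckoned that twisting and pyramidalizing at nitrogen released part of that strain and took a little more off the barrier. The lowest path, in this thinking, kept the nitrogen lone pair anti to the carbonyl oxygen and the thiazole almost coplanar with the carbonyl, with N8 pointing away from O1 to avoid lone-pair repulsion. The remote hydroxyl group was given only a small electrostatic role. The forecaster committed to a single figure on that reasoning and pictured C6-N3 losing its partial double-bond character and stretching at the saddle.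

Now we turn to the calculation and follow the atoms. OrbMol v2 was built to copy ωB97M-V with def2-TZVPD. In the form it leaves C4 stands on the side of O1, and in the form it reaches C5 does. We track the two torsions on the board. The dihedral angle O1-C6-N3-C5 reads 66° in the transition structure, against about -165° in the form it leaves and about 5° in the form it reaches. At the transition state the torsion O1-C6-N3-C4 comes to -51°; it is about 5° in the form it leaves and about -165° in the form it reaches. At the transition state C4 and C5 straddle the carbonyl plane and lean toward O1.

What does the climb cost? Gas-phase electronic energy is meant, counted from the starting form. The path takes a climb of 19.7 kcal/mol to the saddle point. The path was traced from one starting conformer. The guess for the barrier, 15.5 kcal/mol, ended up 4.2 kcal/mol too low. The end lies at -0.9 kcal/mol against the start, which counts as level.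

How far does the bond stretch? C6-N3 is 1.35 Å in the form it leaves, 1.43 Å at the transition state and 1.35 Å in the form it reaches. The guess of 1.44 Å for the axis at the saddle point was 0.01 Å too long. We read the neighbouring atoms next. The sum of the three bond angles at N3 goes from 359° in the form it leaves to about 330° in the transition structure and to 359° in the form it reaches. C6-O1 is 1.23 Å in the form it leaves, 1.21 Å in the transition state and 1.22 Å in the form it reaches. The tilt about C6-C7, counted from flat, reads about 0° at the transition state, against about 10° in the form it leaves and about 25° in the form it reaches. A turn about C2-C4 comes with the motion. Just one of the two ways over the top was followed.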